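`C[C@@:8]([CH3:1])([O-:7])[C:6](C1CC1)=[O:4]`

Let us begin with what the board shows us. C8 carries two methyl groups, one of them labelled C1, together with the oxygen O7, which bears the negative charge. Its neighbour C6 carries the carbonyl oxygen O4 and a cyclopropyl group. Here is the step as drawn: `C[C@@:8]([CH3:1])([O-:7])[C:6](C1CC1)=[O:4]>>C[C:8](=[O:7])[C@:6](C1CC1)([CH3:1])[O-:4]`. As drawn, from left to right, this step is an alpha-ketol rearrangement of an alkoxide, a carbon group passing from the carbinol carbon to the carbonyl carbon.

We read the two sides against each other, atom by atom. The methyl carbon C1 has changed its partner: C8-C1 breaks and C1-C6 forms. O7-C8 rises to a double bond, and C6-O4 drops to a single bond. The second methyl group stays on C8, and the cyclopropyl group stays on C6. On the right, C8 holds three groups, the remaining methyl group, O7 and C6, and it is now the carbonyl carbon. C6 holds four: O4, C1, the cyclopropyl group and C8. The negative charge stands on O4. The two sides have the same atoms, so they are isomers, and the carbonyl group has changed place from C6 to C8.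

Before we follow the path, we need our conventions on the board. The level is B3LYP-D3(BJ)/ma-def2-SVP (with p functions on hydrogen) in a conductor-like polarizable continuum model of water and the energies are given in electronic energy, unless something else is named; a barrier is counted from the minimum at the reactant end of the path; the geometries were optimised in that medium too. The bond orders are of Wiberg's kind, in the IAO basis and the charges are IAO charges.

Now we look at C1 and its two partners, C8 and C6. 26% into the stretch of the path in which the bonds change, the electronic energy at B3LYP-D3(BJ)/ma-def2-SVP (with p functions on hydrogen) in a conductor-like polarizable continuum model of water stands at 16.9 kcal/mol above the minimum at the reactant end of the path; C1-C6 is 2.24 Å long (bond order 0.13), C8-C1 is 1.87 Å long (0.68).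

Where does the transition state lie along this stretch? The transition state comes at 50% of the stretch of the path in which the bonds change.

And what do C1-C6 and C8-C1 look like at that saddle point? 50% into the stretch of the path in which the bonds change, the electronic energy at B3LYP-D3(BJ)/ma-def2-SVP (with p functions on hydrogen) in a conductor-like polarizable continuum model of water stands at 23.3 kcal/mol above the minimum at the reactant end of the path; C1-C6 is 2.11 Å long (bond order 0.37), C8-C1 is 2.15 Å long (0.34).

How far have the two drawn bonds changed there in terms of bond order? The two forming and breaking bonds have made 52% of their change in bond order at the transition state, on average: by that measure (under 40% early, over 60% late) it is central; where it lies on the way, in per cent of the stretch, is another measure.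

How high is the barrier for this shift of C1? The calculation finds a barrier in electronic energy above the minimum at the reactant end of the path at B3LYP-D3(BJ)/ma-def2-SVP (with p functions on hydrogen) in a conductor-like polarizable continuum model of water that comes to 23.3 kcal/mol. Right beside it stands a barrier in electronic energy above the minimum at the reactant end of the path at ωB97M-V/def2-TZVP//B3LYP-D3(BJ)/ma-def2-SVP (with p functions on hydrogen) in a conductor-like polarizable continuum model of water that comes to 25.1 kcal/mol.

Along the path the bonds change in one stage.

Then we return to C1-C6 and C8-C1 once more. 100% into the stretch of the path in which the bonds change, the electronic energy at B3LYP-D3(BJ)/ma-def2-SVP (with p functions on hydrogen) in a conductor-like polarizable continuum model of water stands at 7.5 kcal/mol above the minimum at the reactant end of the path; C1-C6 is 1.59 Å long (bond order 0.90), C8-C1 is 2.33 Å long (0.04).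

At 100% of that stretch the path is not yet at its end: the energy there lies 4.6 kcal/mol above the minimum at the product end of the path. The step comes with a reaction energy of 2.9 kcal/mol in electronic energy between the minima at the two ends of the path at B3LYP-D3(BJ)/ma-def2-SVP (with p functions on hydrogen) in a conductor-like polarizable continuum model of water.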